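Start with the two drawings, `C[C@@:8]1(c2c(F)c(F)c(F)c(F)c2F)[CH:5]=[CH:4][O:2]1` and `C[C@:8]1(c2cc(F)cc(F)c2)[CH:5]=[CH:4][O:2]1`. Each reactant is a four-membered ring with one oxygen in it. C8 carries a methyl group and an aryl group, and only the aryl group differs: pentafluorophenyl in one member, 3,5-difluorophenyl in the other. That group sits directly on C8, an atom that loses a bond when O2-C8 breaks. The ring opens to an aldehyde: O2-C4 rises to a double bond, C5-C8 rises to a double bond and C4-C5 drops to a single bond.

The forecaster reasoned that oxygen would draw the departing electrons toward itself and leave C8 with partial positive character. An aryl group should help such a centre by donating through its pi system, and that donation should weaken as the ring grows poorer in electrons. The forecaster expected the 3,5-difluorophenyl ring to stay roughly coplanar with the forming conjugated system. The forecaster thought the two ortho fluorines of the pentafluorophenyl ring would twist it out of that plane and forfeit the conjugation. It reasoned that those fluorines would also raise the energy of the reactant and partly cancel the effect. The forecaster concluded that the 3,5-difluorophenyl member would have the lower barrier, and it guessed a figure for the gap.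

Barriers are counted from the reactant at its lowest located minimum; unless something else is named they are given in electronic energy, in the gas phase, at ωB97M-V/def2-TZVP//B3LYP-D3(BJ)/def2-SVP. The blind forecast that the 3,5-difluorophenyl member would have the lower barrier holds: the barrier in electronic energy above the reactant at its lowest located minimum at ωB97M-V/def2-TZVP//B3LYP-D3(BJ)/def2-SVP in the gas phase for the 3,5-difluorophenyl member, 26.9 kcal/mol, is lower than that for the pentafluorophenyl member, 28.4 kcal/mol. In the calculation, the barrier in electronic energy above the reactant at its lowest located minimum at ωB97M-V/def2-TZVP//B3LYP-D3(BJ)/def2-SVP in the gas phase of the 3,5-difluorophenyl member lies 1.5 kcal/mol below that of the pentafluorophenyl member. As to the size of that gap, the blind forecast of 1.5 kcal/mol for the gap by which the 3,5-difluorophenyl member would lie below the other, both barriers taken in electronic energy above the reactant at its lowest located minimum at ωB97M-V/def2-TZVP//B3LYP-D3(BJ)/def2-SVP in the gas phase, came out exactly right, which counts as a hit.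

Now to the transition states, beginning with the bond on the carbon that carries the changed group. The bond orders are of Wiberg's kind, in the IAO basis, at B3LYP-D3(BJ)/def2-SVP. For the breaking bond, the optimised structures give this comparison: O2-C8 at the transition state of the pentafluorophenyl member, 2.05 Å, and that bond at the transition state of the 3,5-difluorophenyl member, 2.07 Å, are about the same. The transition state is central in both members.

The step ends at the open-chain aldehydes `C/C(=C/C=O)c1c(F)c(F)c(F)c(F)c1F` and `C/C(=C/C=O)c1cc(F)cc(F)c1`. For that end point, the reaction energy in electronic energy between the separate, relaxed molecules of the two sides at ωB97M-V/def2-TZVP//B3LYP-D3(BJ)/def2-SVP in the gas phase for the 3,5-difluorophenyl member, -23.3 kcal/mol, is higher than that for the pentafluorophenyl member, -24.7 kcal/mol. For comparison, the barrier in electronic energy above the reactant at its lowest located minimum at B3LYP-D3(BJ)/def2-SVP in the gas phase for the 3,5-difluorophenyl member, 22.3 kcal/mol, is lower than that for the pentafluorophenyl member, 23.9 kcal/mol.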